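Exam question: given the step `CC(C)(C)[C:4]([N-:5][N+:7]#[C:2]C)=[C:9](C)[CH3:3]>>CC(C)(C)/[C:4](=[N:5]/[N:7]=[CH:2]/C)[C:9](C)=[CH2:3]`, what path does it take and how high is its barrier?

Start with the groups on the reacting atoms. C2, the nitrile carbon, carries a methyl group and stands triple-bonded to N7, which bears the positive charge as drawn. N7 is joined to N5, which bears the negative charge. N5 sits on C4, and C4 carries a tert-butyl group and a double bond to C9. C9 carries two methyl groups, and one of them is C3, the carbon that holds H3. The atoms C3, C9, C4, N5, N7 and C2 are linked in that order, and H3 leaves one end of that row for the other: H3-C3 breaks and H3-C2 forms. The drawn structures ask for more. C3-C9 rises to a double bond, C4-N5 rises to a double bond, and C9-C4 drops to a single bond, while N7-C2 goes from triple to double as drawn. The product, as drawn, keeps the tert-butyl group on C4 and the methyl group on C2, and C2 now carries the former H3 as well.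

The step drawn here, read from left to right, is a [1,6] shift of hydrogen from a methyl group, cis to the dipole on the far carbon of the vinyl group, to the nitrile carbon of an N-vinyl nitrile imine, giving an azine. This shift is one of two rival steps of this nitrile imine, and this calculation does not show it to beat the other, ring closure to a 4H-pyrazole.

The open matters are the height of the barrier and the place of the transition state along the path. For the energies, unless something else is named, an energy here is an electronic energy at B3LYP-D3(BJ)/def2-SVP in the gas phase and a barrier is counted from the minimum at the reactant end of the path. For the bonds, by bond order is meant the Wiberg bond order in the IAO basis, by charge the IAO charge.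

Now to the path, with the eye on H3 and its two carbons, C2 and C3: once 5% of the stretch of the path in which the bonds change lies behind, the electronic energy at B3LYP-D3(BJ)/def2-SVP in the gas phase has come to 8.7 kcal/mol above the minimum at the reactant end of the path; H3-C2 measures 1.97 Å (bond order 0.06), H3-C3 measures 1.12 Å (0.89).

Where does the transition state lie? 50% of the stretch of the path in which the bonds change lies before the transition state.

What do H3-C2 and H3-C3 look like at that point? Once 50% of the stretch of the path in which the bonds change lies behind, the electronic energy at B3LYP-D3(BJ)/def2-SVP in the gas phase has come to 17.6 kcal/mol above the minimum at the reactant end of the path; H3-C2 measures 1.42 Å (bond order 0.39), H3-C3 measures 1.32 Å (0.53).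

How high is the barrier? The calculation gives a barrier that comes to 17.6 kcal/mol in electronic energy above the minimum at the reactant end of the path at B3LYP-D3(BJ)/def2-SVP in the gas phase. Beside it stands a barrier that comes to 20.6 kcal/mol in electronic energy above the minimum at the reactant end of the path at ωB97M-V/def2-TZVP//B3LYP-D3(BJ)/def2-SVP in the gas phase.

How far have the two bonds to H3 changed at the transition state? The two forming and breaking bonds have made 43% of their change in bond order at the transition state, on average: by that measure (under 40% early, over 60% late) it is central; where it lies on the way, in per cent of the stretch, is another measure. Along the path the bonds change in one stage.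

On the far side of the transition state, H3 is again the atom to watch, now with C2 and C3: once 72% of the stretch of the path in which the bonds change lies behind, the electronic energy at B3LYP-D3(BJ)/def2-SVP in the gas phase has come to 7.4 kcal/mol above the minimum at the reactant end of the path; H3-C2 measures 1.13 Å (bond order 0.79), H3-C3 measures 1.71 Å (0.13).

From the point at 72% of that stretch the energy has 36.6 kcal/mol yet to fall to the minimum at the product end of the path. The step comes with a -29.2 kcal/mol reaction energy in electronic energy between the minima at the two ends of the path at B3LYP-D3(BJ)/def2-SVP in the gas phase.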